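Two bonds have to break in `O=C(C(F)(F)F)[C:1]1=[CH:4][CH:7]=[CH:8][CH2:3][S:10](=O)(=O)[CH2:5]1>>O=C(C(F)(F)F)[C:1](/[CH:4]=[CH:7]\[CH:8]=[CH2:3])=[CH2:5].O=[S:10]=O`: C3-S10 and C5-S10. S10 leaves with both of its oxygen atoms, and the six carbons that remain from the ring stay joined as an open chain running from C3 through C8, C7, C4 and C1 to C5. The trifluoroacetyl group stands on C1 at both ends of the reaction.

The double bonds of the chain differ from those of the ring. C3-C8 rises to a double bond, C7-C4 rises to a double bond, and C1-C5 rises to a double bond. C8-C7 drops to a single bond, and C4-C1 drops to a single bond.

The step drawn here, read from left to right, is a cheletropic loss of sulfur dioxide from a 2,7-dihydrothiepine 1,1-dioxide to a hexa-1,3,5-triene whose middle double bond is cis along the chain.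

How high is the saddle point of this step? Does that height remain one number when its starting point changes? And what becomes of it when the same geometries are taken to other levels? The height itself comes first. What follows is electronic energy at ωB97M-V/def2-TZVP on geometries from B3LYP-D3(BJ)/def2-SVP in the gas phase wherever nothing else is named, with each barrier counted from the reactant at its lowest located minimum. The saddle point stands at a barrier in electronic energy above the reactant at its lowest located minimum at ωB97M-V/def2-TZVP//B3LYP-D3(BJ)/def2-SVP in the gas phase that comes to 38.1 kcal/mol.

From where does that count begin? One molecule goes in, so the question concerns the reactant alone. The path has a minimum of its own at the reactant end, and this gives a second starting point. The same saddle point carries a barrier in electronic energy above the minimum at the reactant end of the path at ωB97M-V/def2-TZVP//B3LYP-D3(BJ)/def2-SVP in the gas phase that comes to 38.0 kcal/mol.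

What happens when the structures stay as they are and only the method for the energy changes? With the saddle point and the minima on both sides kept as optimised at B3LYP-D3(BJ)/def2-SVP, the barrier in electronic energy above the reactant at its lowest located minimum in the gas phase comes to 22.1 kcal/mol at B3LYP-D3(BJ)/def2-SVP, 35.7 kcal/mol at M06-2X/def2-TZVP, 36.2 kcal/mol at PBE0-D3(BJ)/def2-TZVP, 37.3 kcal/mol at ωB97X-D/def2-TZVP and 38.1 kcal/mol at ωB97M-V/def2-TZVP.

How far does each of these levels stand from the level of the geometry? Take the levels one at a time. For the Minnesota functional, in electronic energy in the gas phase, the change from B3LYP-D3(BJ)/def2-SVP to M06-2X/def2-TZVP//B3LYP-D3(BJ)/def2-SVP raises the barrier, counted from the reactant at its lowest located minimum, by 13.6 kcal/mol. For the hybrid with the same dispersion correction as the geometry's level, in electronic energy in the gas phase, the change from B3LYP-D3(BJ)/def2-SVP to PBE0-D3(BJ)/def2-TZVP//B3LYP-D3(BJ)/def2-SVP raises the barrier, counted from the reactant at its lowest located minimum, by 14.1 kcal/mol. The remaining comparison is this one: in electronic energy in the gas phase, the change from B3LYP-D3(BJ)/def2-SVP to ωB97X-D/def2-TZVP//B3LYP-D3(BJ)/def2-SVP raises the barrier, counted from the reactant at its lowest located minimum, by 15.2 kcal/mol.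

Where does the step lead? At the far end stand the triene `C=C/C=C\C(=C)C(=O)C(F)(F)F` and `O=S=O`. The path shows a reaction energy of 14.0 kcal/mol in electronic energy between the minima at the two ends of the path at B3LYP-D3(BJ)/def2-SVP in the gas phase. The step has a reaction energy of 22.4 kcal/mol in electronic energy between the minima at the two ends of the path at ωB97M-V/def2-TZVP//B3LYP-D3(BJ)/def2-SVP in the gas phase.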